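Which of the new carbon-carbon bonds is the shorter at the transition state of this step? The reaction as drawn is `[CH:9](/C=C/c1ccccc1[N+]([O-])=O)=[CH:7]\C(=O)C1C(=O)N(C)CC=1O.[CH:5]1C[CH:3]=[CH:8][CH:2]=1>>[C@@H:7]1(C(C2C(=O)N(CC=2O)C)=O)[C@H:9]([C@H:3]2C[C@@H:5]1[CH:2]=[CH:8]2)/C=C/c1ccccc1[N+]([O-])=O`. The reaction is a Diels-Alder reaction.

In the substrate, C7 and C9 are joined by a double bond. C7 carries a ketone carbonyl group, and C9 carries a second alkene, whose other carbon bears a benzene ring with a nitro group. The ketone carbon is bonded to a ring of five atoms, which holds a methylated nitrogen, a hydroxyl group and a ring carbonyl group. In the cyclopentadiene, double bonds link C3 to C8 and C2 to C5, a single bond joins C8 and C2, and a methylene group bridges C3 and C5. Between the reactants and the product, C9-C3 forms and C7-C5 forms. C7-C9 becomes single, C3-C8 falls to a single bond, C2-C5 becomes a single bond, and C8-C2 becomes a double bond. The source of both energies and geometries is the neural network potential OrbMol v2. The potential was trained to match ωB97M-V with def2-TZVPD. Energies and geometries both include a correction from a small network taught on similar steps at the potential's target DFT level.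

The ends of the C7-C9 bond carry different groups. Do the new bonds have equal lengths at the saddle point? C9-C3 at the saddle point, 2.11 Å, is shorter than C7-C5, 2.26 Å. How far have the bonds changed there? On the measure used, GFN2-xTB gave the Wiberg bond orders and the charges. The new bonds show a C9-C3 bond order of 0.36 in the transition structure and a C7-C5 bond order of 0.27. The substrate's reacting alkene has a C7-C9 bond order of 1.37. The diene unit has a C3-C8 bond order of 1.43, a C8-C2 bond order of 1.41 and a C2-C5 bond order of 1.47. Which partner gives up charge? The cyclopentadiene has given up electron density at the transition state, and the substrate has taken up electron density at the saddle point. The optimised product has C9-C3 measuring 1.57 Å at the path's product end and C7-C5 measuring 1.57 Å at the product end.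

What is the barrier, and where does the step finish in energy? For all energies, numbers mean gas-phase electronic energy, counted from the complex of both partners. The calculation puts the step at a 21.2 kcal/mol barrier. The step as a whole has a -14.5 kcal/mol reaction energy between the minima at either end. Just one starting conformer and arrangement of the partners was followed. The carbonyl group on the alkene lies under the diene (endo), and the other approach is not told here.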